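How far can the median of a class stand in for one of its members? Let us try it on a single rearrangement, and you start where you start with a drawing in front of you: the structures.

The reactant is `[H]/N=[CH:3]\[N+:4]([O-:2])=[C:5]=C`. Look at N4. It carries a formal positive charge and holds three neighbours: O2, which bears the negative charge, the carbon C3 of the imine arm, and C5, the inner carbon of a cumulated pair of double bonds. The product is `[H]/N=[CH:3]\[O:2][N:4]=[C:5]=C`. What has moved? C3 has left N4 and now sits on O2. So C3-O2 forms and C3-N4 breaks, and the formal charges on O2 and N4 are gone in the product as drawn. Which atoms take part? O2, C3 and N4, and at the transition state the reacting atoms form a ring of three atoms.

Now to the relatives of this reaction. What makes them one class?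

The class is defined by the bonds that form, break and change their bond order (C3-O2 forms, C3-N4 breaks, and O2-N4 and N4-C5 change their bond order), by one reactant molecule and by the RGD1 data set, computed anew at B3LYP-D3(BJ)/def2-SVP; nothing else is shared by rule. The numbers of the class are counted over the 47 reactions of this class from the RGD1 data set that we have computed anew, each with a path of our own that joins its two ends.

Before you hear an energy you need the convention: energies are given in electronic energy at ωB97M-V/def2-TZVP//B3LYP-D3(BJ)/def2-SVP in the gas phase, unless something else is named, and a barrier is counted from the minimum at the reactant end of the path. With that settled, the collection of relatives has a median barrier of the class of 27.2 kcal/mol in electronic energy above the minimum at the reactant end of the path. Keep in mind what that number is: a median, and it is not this reaction's barrier.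

What does the card say for our case when our case is kept out of the count? Here the class card's estimate of 26.9 kcal/mol for the barrier in electronic energy above the minimum at the reactant end of the path at ωB97M-V/def2-TZVP//B3LYP-D3(BJ)/def2-SVP in the gas phase, made without this reaction, came out 2.1 kcal/mol too low. How good is this way of estimating over the whole collection? Testing it in that fashion leaves a mean absolute error of 8.0 kcal/mol for the card's own estimate of the barrier in electronic energy (the median of the other members), each member left out in turn. You can also count hits: for 15% of the members the left-out estimate lies within two kcal/mol of the calculated barrier.

Now the case itself. For the migration of C3 the calculation finds a barrier of 29.0 kcal/mol in electronic energy above the minimum at the reactant end of the path at ωB97M-V/def2-TZVP//B3LYP-D3(BJ)/def2-SVP in the gas phase. Where does the path end? The two minima are separated by a reaction energy of -27.8 kcal/mol in electronic energy between the minima at the two ends of the path at ωB97M-V/def2-TZVP//B3LYP-D3(BJ)/def2-SVP in the gas phase.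

The lengths remain. How spread out are the saddle points of the relatives? For the new bond you have a median C3-O2 length of 1.71 Å at the transition states of the class and a 90th-percentile C3-O2 length of 2.05 Å. For the bond that is given up the range runs between a 10th-percentile C3-N4 length of 1.53 Å and a 90th-percentile C3-N4 length of 1.99 Å. Can the card estimate lengths as it estimates barriers? For the new bond, the class card's estimate of 1.71 Å for C3-O2 at the transition state, made without this reaction, came out 0.06 Å too short. For the other one, the class card's estimate of 1.59 Å for C3-N4 at the transition state, made without this reaction, came out 0.07 Å too short. The optimised saddle point of our reaction has C3-O2 at 1.77 Å and C3-N4 at 1.66 Å at the transition state. One convention before the last point: bond orders are Wiberg bond orders in the IAO basis, at B3LYP-D3(BJ)/def2-SVP. Which of the two bonds has come further along? By that measure, C3-N4 and C3-O2 are about equally far along at the transition state. And where on the path does this three-atom ring sit? In the calculation the saddle point is early.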